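Start with what sits on the atoms that will react. The three-nitrogen chain of `CC(=O)[N-:8]/[N+:3](C)=[N:1]/C` has N1 at one end, carrying a methyl group, and N8 at the other, carrying an acetyl group and the formal negative charge. The carbonyl carbon of that acetyl group is bonded directly to N8. The central N3 carries a methyl group of its own and the formal positive charge. The partner `COC[C:5]#[CH:4]` is a terminal alkyne: C4 bears a hydrogen, and C5 bears the methoxymethyl group, whose methylene links C5 to the ether oxygen.

The two ends of the chain are different, and so are the two ends of the triple bond, so there are two distinct ways to pair them. Path 1 makes the new bonds N1-C4 and N8-C5: `CC(=O)[N-:8]/[N+:3](C)=[N:1]/C.COC[C:5]#[CH:4]>>COC[C:5]1=[CH:4][N:1](C)[N:3](C)[N:8]1C(C)=O`. Path 2 makes the new bonds N1-C5 and N8-C4: `CC(=O)[N-:8]/[N+:3](C)=[N:1]/C.COC[C:5]#[CH:4]>>COC[C:5]1=[CH:4][N:8](C(C)=O)[N:3](C)[N:1]1C`. Either way the product has a five-membered ring of three nitrogens and two carbons. In both, N1-N3 drops to a single bond and C4-C5 drops to a double bond. In each product N3 keeps its methyl group and stands between the other two ring nitrogens.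

The forecaster reasoned that N1 would be the better nucleophile, since its methyl group only donates. The forecaster reasoned that the acetyl group would drain the charge on N8 and leave that end the poorer nucleophile. The forecaster expected that the terminal carbon C4 would be the better electrophilic site. It expected the methoxymethyl group on C5 to do little to shift that picture. The forecaster reasoned that the filled orbital of the nitrogen chain should dominate its contact with the empty orbital of the alkyne. The forecaster argued that the best nucleophile should go onto the best electrophile, which would mean N1 onto C4. The forecaster thought that keeping the acetyl group away from the methoxymethyl group would count for path 2 and offset part of that match. The forecaster expected that path 1 would have the lower barrier, and it guessed the size of the gap as well.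

Unless something else is named, barriers are counted from the separated molecules and given in electronic energy, in the gas phase, at ωB97M-V/def2-TZVP//B3LYP-D3(BJ)/def2-SVP. On the order of the two paths, the blind forecast that path 1 would have the lower barrier holds: the barrier in electronic energy above the separated molecules at ωB97M-V/def2-TZVP//B3LYP-D3(BJ)/def2-SVP in the gas phase on path 2, 13.7 kcal/mol, is higher than that on path 1, 8.9 kcal/mol. The blind forecast of 2.0 kcal/mol for the gap by which path 1 would lie below the other, both barriers taken in electronic energy above the separated molecules at ωB97M-V/def2-TZVP//B3LYP-D3(BJ)/def2-SVP in the gas phase, came out 2.8 kcal/mol too small. Path 1 is favoured over path 2, of the paths computed, and the barrier in electronic energy above the separated molecules at ωB97M-V/def2-TZVP//B3LYP-D3(BJ)/def2-SVP in the gas phase of path 1 lies 4.8 kcal/mol below that of path 2.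

Now to the transition states, and to how far the two new bonds have come in each. The bond orders are of Wiberg's kind, in the IAO basis, at B3LYP-D3(BJ)/def2-SVP. Start with the pairing that puts N1 on the terminal carbon. N1-C4 has covered 32% of the way to its product bond order at the transition state of path 1, and N8-C5 has covered 26% of the way to its product bond order. Then comes the reverse pairing, with N8 on the terminal carbon. N1-C5 has covered 27% of the way to its product bond order at the transition state of path 2, and N8-C4 has covered 34% of the way to its product bond order. The transition state is early in both paths. Set side by side, the two paths are about the same in the mean share of their change in bond order that the two forming bonds have made and the synchronicity, all at the transition state.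

What differs between the paths is the pairing itself. In path 1 the acetyl-bearing N8 meets the carbon that carries the methoxymethyl group, and in path 2 it meets the carbon that carries the hydrogen.

The same difference stays in the two ring products, `COCC1=CN(C)N(C)N1C(C)=O` from path 1 and `COCC1=CN(C(C)=O)N(C)N1C` from path 2. These two are isomers, with the same groups on the same kind of ring and the acetyl group on a different ring position. The reaction energy in electronic energy between the separate, relaxed molecules of the two sides at ωB97M-V/def2-TZVP//B3LYP-D3(BJ)/def2-SVP in the gas phase on path 1, -66.3 kcal/mol, is lower than that on path 2, -65.1 kcal/mol.

One last pair of numbers comes from the method that supplied the geometries. The barrier in electronic energy above the separated molecules at B3LYP-D3(BJ)/def2-SVP in the gas phase on path 1, 2.7 kcal/mol, is lower than that on path 2, 6.9 kcal/mol.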